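`O=[C:5]=[CH:3]Cl.C1COC(C[CH:2]=[O:1])O1`

The bonds to be made are C3-C2 and C5-O1, and the reaction as drawn is `O=[C:5]=[CH:3]Cl.C1COC(C[CH:2]=[O:1])O1>>O=[C:5]1[C@H:3](Cl)[C@H:2](CC2OCCO2)[O:1]1`.

The step drawn here, read from left to right, is a [2+2] cycloaddition of a ketene with a carbonyl compound to a beta-lactone.

What are the two molecules? One is chloroketene, `O=[C:5]=[CH:3]Cl`. Its central carbon C5 carries a double bond to an unlabelled oxygen and a double bond to C3. C3 carries one hydrogen and the chlorine.

The other, `[O:1]=[CH:2]CC1OCCO1`, is an aldehyde. Its carbon C2 bears one hydrogen, a double bond to O1 and a methylene group. That methylene group is attached to the acetal carbon of a dioxolane, a five-membered ring of two oxygens and three carbons.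

Which atoms are joined? C3, the ketene carbon bearing the chlorine, is joined to the aldehyde carbon C2. C5, the central ketene carbon, is joined to the aldehyde oxygen O1.

What has to break? Neither of the two double bonds at the reacting atoms breaks outright. C3-C5 drops to a single bond, and C2-O1 drops to a single bond. The double bond from C5 to the unlabelled oxygen remains as drawn, and the dioxolane keeps all its bonds.

What is new in the product, `O=[C:5]1[O:1][C@@H:2](CC2OCCO2)[C@H:3]1Cl`? It has a four-membered ring of C5, C3, C2 and O1. C5 is now a ring carbonyl carbon, bonded to O1 and C3. C3 bears the chlorine and one hydrogen, and C2 bears one hydrogen and the methylene group with its dioxolane. C3 and C2 are both drawn as stereocentres with a defined configuration.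

B3LYP-D3(BJ)/def2-SVP, gas phase, for energies, geometries and harmonic frequencies alike; in this class two molecules meet at the saddle point, and both barriers count from the separated molecules.

Zero-point energy is what a molecule's vibrations keep at absolute zero; a barrier takes in its change from starting point to saddle point.

A correction of +1.5 kcal/mol leads from 13.3 kcal/mol in electronic energy to 14.8 kcal/mol with zero-point energy.

380 reactions counted for the class: a median correction of +1.6 kcal/mol, four in five between +1.2 kcal/mol and +1.9 kcal/mol.

Adding 1.6 kcal/mol to the electronic barrier of each of these reactions gave the one with zero-point energy to within 0.4 kcal/mol in at least four cases in five: the margin to keep.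

For this reaction the sum is 14.9 kcal/mol, the computed barrier 14.8 kcal/mol: a gap of 0.1 kcal/mol, inside the margin.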